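In `C[C:7](C)=[C:3](O)/[N:2]=[CH:8]/C` four atoms carry the reaction. C7 is a carbon with two methyl groups and is drawn with a double bond to C3. C3 bears a hydroxyl group and is singly bonded to N2. N2 is doubly bonded to C8, a carbon that holds one hydrogen and one methyl group. The chain C7, C3, N2, C8 is thus a pair of double bonds joined through a single bond, with carbon at each end. The product `C[C:7]1(C)[C:3](O)=[N:2][CH:8]1C` contains a ring made of the same four atoms.

The bond changes can be read from the two drawings. C7-C8 forms and joins the two ends of the chain. C3-C7 drops to a single bond. C3-N2 rises to a double bond. C8-N2 drops to a single bond. No bond is broken outright, and the hydroxyl group and the three methyl groups stay where they were. At the saddle point the reacting atoms form a ring of four atoms.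

The saddle point and the minima on both sides of it were optimised at B3LYP-D3(BJ)/def2-SVP in the gas phase; each further level enters as a single point on these structures. Two questions are open. How high is the barrier to this ring closure? By how much does the number differ when the level is changed? One convention comes ahead of the energies: unless something else is named, an energy here is an electronic energy at B3LYP-D3(BJ)/def2-SVP in the gas phase, and a barrier is counted from the minimum at the reactant end of the path.

The shift is told ahead of the barriers. For this ring closure, going from B3LYP-D3(BJ)/def2-SVP to ωB97M-V/def2-TZVP//B3LYP-D3(BJ)/def2-SVP, in electronic energy in the gas phase, moves the barrier, counted from the minimum at the reactant end of the path, by 0.1 kcal/mol, which counts as about the same.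

The barriers themselves come next, one level after another. For the closure of the chain, the barrier in electronic energy above the minimum at the reactant end of the path in the gas phase, always with the saddle point and the minima on both sides as optimised at B3LYP-D3(BJ)/def2-SVP, comes to 34.2 kcal/mol at B3LYP-D3(BJ)/def2-SVP, 35.3 kcal/mol at B3LYP/def2-SVP and 34.2 kcal/mol at ωB97M-V/def2-TZVP.

The remaining question concerns the two ends of the path: how do open chain and ring compare in energy? The geometry's own level yields a reaction energy in electronic energy between the minima at the two ends of the path at B3LYP-D3(BJ)/def2-SVP in the gas phase that comes to 0.3 kcal/mol. With the dispersion term left out, the calculation has a reaction energy in electronic energy between the minima at the two ends of the path at B3LYP/def2-SVP//B3LYP-D3(BJ)/def2-SVP in the gas phase that comes to 1.5 kcal/mol. The third level returns a reaction energy in electronic energy between the minima at the two ends of the path at ωB97M-V/def2-TZVP//B3LYP-D3(BJ)/def2-SVP in the gas phase that comes to -4.5 kcal/mol.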